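Before any number is trusted, what has to happen to the atoms? In `C1[N:1]([CH3:3])[C@@H:5]1[C:7]#[CH:6]` the hydrogen H3 sits on the methyl carbon C3, which hangs on the ring nitrogen N1. In the product `C([N:1]=[CH2:3])[CH:5]=[C:7]=[CH2:6]` the same hydrogen sits on C6, the end carbon of the former alkyne. So C3-H3 breaks and C6-H3 forms. The three-membered ring opens too: N1-C5 breaks. The drawn structures show the rest. C3-N1 rises to a double bond, C5-C7 rises to a double bond, and C7-C6 drops to a double bond. An imine and an allene stand where an aziridine and an alkyne stood.

How are six changes fitted into one step? At the saddle point the reacting atoms N1, C3, H3, C6, C7 and C5 form a ring of six atoms.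

How high is the saddle point, and how much does the answer depend on who is asked? A convention has to be fixed before that question means anything: the level is B3LYP-D3(BJ)/def2-SVP in the gas phase and the energies are given in electronic energy, unless something else is named; a barrier is counted from the minimum at the reactant end of the path. The saddle point and the minima on both sides were optimised there, and the other levels are single points on those structures.

What does the geometry's own level say about the climb? The calculation gives a barrier in electronic energy above the minimum at the reactant end of the path at B3LYP-D3(BJ)/def2-SVP in the gas phase that comes to 32.5 kcal/mol. What do the same structures yield elsewhere? The next answer is a barrier in electronic energy above the minimum at the reactant end of the path at M06-2X/def2-TZVP//B3LYP-D3(BJ)/def2-SVP in the gas phase that comes to 40.5 kcal/mol. The third is a barrier in electronic energy above the minimum at the reactant end of the path at ωB97M-V/def2-TZVP//B3LYP-D3(BJ)/def2-SVP in the gas phase that comes to 38.4 kcal/mol.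

And what lies at the other end of the path? The calculation gives a reaction energy of -17.5 kcal/mol in electronic energy between the minima at the two ends of the path at B3LYP-D3(BJ)/def2-SVP in the gas phase. Then comes a reaction energy of -11.1 kcal/mol in electronic energy between the minima at the two ends of the path at M06-2X/def2-TZVP//B3LYP-D3(BJ)/def2-SVP in the gas phase. The third level gives a reaction energy of -14.5 kcal/mol in electronic energy between the minima at the two ends of the path at ωB97M-V/def2-TZVP//B3LYP-D3(BJ)/def2-SVP in the gas phase.

How much, then, does the barrier move with the level? According to the calculation, in electronic energy in the gas phase, the change from B3LYP-D3(BJ)/def2-SVP to M06-2X/def2-TZVP//B3LYP-D3(BJ)/def2-SVP raises the barrier, counted from the minimum at the reactant end of the path, by 8.0 kcal/mol. Likewise, in electronic energy in the gas phase, the change from B3LYP-D3(BJ)/def2-SVP to ωB97M-V/def2-TZVP//B3LYP-D3(BJ)/def2-SVP raises the barrier, counted from the minimum at the reactant end of the path, by 5.9 kcal/mol.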